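Reading the groups off the drawing of `COC(=O)O[C:4](=[CH2:3])[CH-:8][N+:9]#[C:6]C>>COC(=O)O[C:4]1=[CH:8][N:9]=[C:6](C)[CH2:3]1`: a methyl group sits on C6, a methyl carbonate group sits on C4 through its oxygen, C8 carries one hydrogen, and C3 is a bare methylene end.

As drawn, from left to right, this step is a 1,5-electrocyclisation of a C-vinyl nitrile ylide.

The reactant is an open chain of five heavy atoms in a row, C3, C4, C8, N9 and C6, and the methyl group and the carbonate are its two branches. C4-C3 is drawn as a double bond, C8-C4 as a single bond, C8-N9 as a single bond and C6-N9 as a triple bond. The formal charges stand on neighbouring atoms: minus on C8, plus on N9. The molecule is neutral overall, then, while charged at those two atoms. C3 and C6 are the two ends of the chain, with C4, C8 and N9 lying between them.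

One bond forms and none breaks. C6-C3 forms, joining the two ends of the chain. C8-C4 rises to a double bond and C4-C3 drops to a single bond, while C6-N9, triple as drawn in the reactant, is a double bond in the product. C8-N9 is drawn single on both sides. No hydrogen moves anywhere in the step, and the carbonate group is drawn the same on both sides.

The product `COC(=O)O[C:4]1=[CH:8][N:9]=[C:6](C)[CH2:3]1` is a five-membered ring holding one nitrogen, with both formal charges gone. In it C3 is a ring methylene bonded to C4 and C6, C6 bears its methyl group, and C4 bears the carbonate.

Electronic energies in the gas phase, barriers from the reactant at its lowest located minimum; both levels on geometries from B3LYP-D3(BJ)/def2-SVP.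

14.5 kcal/mol at B3LYP/def2-SVP, 14.3 kcal/mol at B3LYP-D3(BJ)/def2-SVP: this step's barrier moves by -0.2 kcal/mol between the two.

Eight of ten of the 39 steps of its class computed alike show a move between -1.5 kcal/mol and -0.2 kcal/mol, with a median of -0.8 kcal/mol: this step lies at the upper edge of that span.

Add the class's median to a barrier at B3LYP/def2-SVP: in eight of ten or more of these steps the sum lay within 0.7 kcal/mol of the barrier at B3LYP-D3(BJ)/def2-SVP; on a next step of the class allow for as much.

This step's own sum, 13.7 kcal/mol, misses its barrier at B3LYP-D3(BJ)/def2-SVP by 0.6 kcal/mol: within the allowance; with nothing added the two barriers lie 0.2 kcal/mol apart; this step is itself among the 39 steps counted.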